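`C[C:7]1=[N+:9]([O-:5])CCC1.C[C:4]#[C:1]c1ncco1`

Ring where the bonds change: five atoms, with C7, N9 and O5 from one partner, C4 and C1 from the other. The reaction as drawn: `C[C:7]1=[N+:9]([O-:5])CCC1.C[C:4]#[C:1]c1ncco1>>C[C@@:7]12CCC[N:9]1[O:5][C:1](c1ncco1)=[C:4]2C`. As drawn, from left to right, this step is a 1,3-dipolar cycloaddition of a nitrone to an alkyne.

Notes on the structures. The nitrone `C[C:7]1=[N+:9]([O-:5])CCC1` is a ring of five atoms with a methyl group on the carbon of its double bond. That carbon is C7, double-bonded to N9, which carries a formal positive charge. O5 sits on N9 and carries a formal negative charge. In the alkyne `C[C:4]#[C:1]c1ncco1`, C4 bears a methyl group and C1 bears the oxazole ring. Two bonds must form: C7-C4 and O5-C1. C7-N9 drops to a single bond. C4-C1 is drawn triple on the left and double on the right. The product is `C[C:4]1=[C:1](c2ncco2)[O:5][N:9]2CCC[C@@:7]12C`, where N9, O5, C1, C4 and C7 make up the new ring.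

One saddle point, several correct numbers that all go by the name of barrier. How high is the climb from the complex to the saddle point? How far does that number move with the kind of energy? And where does the step land?

For everything below, the level is ωB97M-V/def2-TZVP//B3LYP-D3(BJ)/def2-SVP in the gas phase, the energies are given in electronic energy and a barrier is counted from the complex of the two partners, unless something else is named. Start with the bare electronic energy: the calculation gives a 23.0 kcal/mol barrier at ωB97M-V/def2-TZVP//B3LYP-D3(BJ)/def2-SVP in the gas phase, in electronic energy, above the complex of the two partners.

Zero-point energy is the energy that the vibrations of a molecule keep even in their lowest state. With that term included, the step has a 23.4 kcal/mol barrier at ωB97M-V/def2-TZVP//B3LYP-D3(BJ)/def2-SVP in the gas phase, in electronic energy with zero-point energy, above the complex of the two partners. Seen as a shift, going from electronic energy to electronic energy with zero-point energy at B3LYP-D3(BJ)/def2-SVP in the gas phase moves the barrier, counted from the complex of the two partners, by 0.4 kcal/mol: the two values count as about the same.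

Enthalpy comes next, and here the step has a 22.2 kcal/mol barrier at ωB97M-V/def2-TZVP//B3LYP-D3(BJ)/def2-SVP in the gas phase, in enthalpy, above the complex of the two partners. Seen the same way, going from electronic energy to enthalpy at B3LYP-D3(BJ)/def2-SVP in the gas phase moves the barrier, counted from the complex of the two partners, by 0.8 kcal/mol: the two values count as about the same.

Now free energy, where the step has a 26.3 kcal/mol barrier at ωB97M-V/def2-TZVP//B3LYP-D3(BJ)/def2-SVP in the gas phase, in free energy (harmonic, 1 atm), above the complex of the two partners. As a shift, going from electronic energy to free energy (harmonic, 1 atm) at B3LYP-D3(BJ)/def2-SVP in the gas phase raises the barrier, counted from the complex of the two partners, by 3.3 kcal/mol.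

Now the low modes: the step has a 25.0 kcal/mol barrier at ωB97M-V/def2-TZVP//B3LYP-D3(BJ)/def2-SVP in the gas phase, in free energy (low modes after Grimme, 1 atm), above the complex of the two partners. For this treatment, going from electronic energy to free energy (low modes after Grimme, 1 atm) at B3LYP-D3(BJ)/def2-SVP in the gas phase raises the barrier, counted from the complex of the two partners, by 2.0 kcal/mol.

The final knob is the standard state. The harmonic treatment gives a 26.3 kcal/mol barrier at ωB97M-V/def2-TZVP//B3LYP-D3(BJ)/def2-SVP in the gas phase, in free energy (harmonic, 1 M), above the complex of the two partners. Its shift: going from electronic energy to free energy (harmonic, 1 M) at B3LYP-D3(BJ)/def2-SVP in the gas phase raises the barrier, counted from the complex of the two partners, by 3.3 kcal/mol. The low-mode treatment gives a 25.0 kcal/mol barrier at ωB97M-V/def2-TZVP//B3LYP-D3(BJ)/def2-SVP in the gas phase, in free energy (low modes after Grimme, 1 M), above the complex of the two partners. Its shift: going from electronic energy to free energy (low modes after Grimme, 1 M) at B3LYP-D3(BJ)/def2-SVP in the gas phase raises the barrier, counted from the complex of the two partners, by 2.0 kcal/mol.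

So much for the climb; now the landing.

The step shows a reaction energy of -38.9 kcal/mol at ωB97M-V/def2-TZVP//B3LYP-D3(BJ)/def2-SVP in the gas phase, in electronic energy, between the minima at the two ends of the path.

The step also shows a reaction energy of -34.4 kcal/mol at B3LYP-D3(BJ)/def2-SVP in the gas phase, in electronic energy, between the minima at the two ends of the path.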